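What do the structures show? Take the acetoxy member as drawn, `CC(=O)O[C:8]([CH:6]=[CH2:7])=[CH2:1].CO/[CH:4]=[CH:5]/C#N>>CO[C@@H:4]1[CH2:1][C:8](OC(C)=O)=[CH:6][CH2:7][C@H:5]1C#N`. The methoxy group sits on C4 and the cyano group on C5, the two carbons of the dienophile. C7-C5 forms and C1-C4 forms. C6-C8 rises to a double bond. C7-C6, C8-C1 and C5-C4 each drop to a single bond.

What is changed? The ethyl member starts from `[CH2:7]=[CH:6][C:8](=[CH2:1])CC` in place of `[CH2:7]=[CH:6][C:8](=[CH2:1])OC(C)=O`, with the same dienophile. The varied group stands on C8, an inner carbon of the diene. C8 gains neither of the new bonds, and it is bonded to C1, which gains one.

What should this change do? The forecaster reasoned that the lone pair on the acetoxy oxygen would feed the diene and build density at C1. It expected the ester carbonyl to pull some of that back. The forecaster thought an ethyl group would be only a mild donor. The forecaster concluded that the acetoxy diene should have the lower barrier, and it guessed a size for the gap.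

What follows is electronic energy at ωB97M-V/def2-TZVP on geometries from B3LYP-D3(BJ)/def2-SVP in the gas phase, with each barrier counted from the separated molecules, wherever nothing else is named. The blind forecast that the acetoxy member would have the lower barrier holds: the barrier in electronic energy above the separated molecules at ωB97M-V/def2-TZVP//B3LYP-D3(BJ)/def2-SVP in the gas phase for the acetoxy member, 22.2 kcal/mol, is lower than that for the ethyl member, 26.3 kcal/mol. The barrier in electronic energy above the separated molecules at ωB97M-V/def2-TZVP//B3LYP-D3(BJ)/def2-SVP in the gas phase of the acetoxy member lies 4.1 kcal/mol below that of the ethyl member. The blind forecast of 2.2 kcal/mol for the gap by which the acetoxy member would lie below the other, both barriers taken in electronic energy above the separated molecules at ωB97M-V/def2-TZVP//B3LYP-D3(BJ)/def2-SVP in the gas phase, came out 1.9 kcal/mol too small, which counts as a hit.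

What do the two transition states look like? Both are endo, with the reacting atoms in a ring of six atoms. Bond orders are Wiberg bond orders in the IAO basis, at B3LYP-D3(BJ)/def2-SVP. The transition state is early in both members.

How far has the new bond at C1 come, the one beside the varied group? C1-C4 has made 43% of its change in bond order at the transition state of the ethyl member, and C1-C4 has made 38% of its change in bond order at the transition state of the acetoxy member.

And the bond at the cyano end? For the acetoxy member the two new bonds can be set side by side: at the transition state of the acetoxy member, C1-C4 and C7-C5 are about equally far along. Across the pair, the two members are about the same in the mean share of their change in bond order that the two forming bonds have made and the share of its change in bond order that C7-C5 has made, all at the transition state.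

How evenly do the bonds change? Here the two members part: the synchronicity at the transition state of the ethyl member, 0.90, is smaller than that at the transition state of the acetoxy member, 0.99.

Where does the step end? It ends at the ring products `CO[C@@H]1CC(OC(C)=O)=CC[C@H]1C#N` and `CCC1=CC[C@@H](C#N)[C@H](OC)C1`, and the reaction energy in electronic energy between the separate, relaxed molecules of the two sides at ωB97M-V/def2-TZVP//B3LYP-D3(BJ)/def2-SVP in the gas phase for the acetoxy member, -43.2 kcal/mol, is lower than that for the ethyl member, -42.1 kcal/mol.

A second pair of barriers remains, and the barrier in electronic energy above the separated molecules at B3LYP-D3(BJ)/def2-SVP in the gas phase for the acetoxy member, 16.6 kcal/mol, is lower than that for the ethyl member, 19.4 kcal/mol.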